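`[H]/N=[CH:4]\[C:5](=O)O.[H]/[N:7]=[C:8](\C)N`

A carboxyl group sits on the imine carbon C4, and a methyl group and an amino group sit on the amidine carbon C8, as drawn in `[H]/N=[CH:4]\[C:5](=O)O.[H]/[N:7]=[C:8](\C)N>>[H]/N=[CH:4]\[C@:8](C)(N)[NH:7][C:5](=O)O`. The steps of one class all share one pattern of changing bonds between the same elements; in this step a carbon-carbon bond forms, a carbon-nitrogen bond forms, a carbon-carbon bond breaks and a carbon-nitrogen double bond becomes a single bond; the members are steps that start from two molecules, taken from a public data set and computed anew. Membership goes by the changing bonds and by which of them share an atom, not by what else the molecules bear; the largest member has 10 non-hydrogen atoms.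

What is each molecule? The molecule that holds C4 is an imine: C4 carries one hydrogen and a double bond to a nitrogen with a hydrogen of its own, and C5 is the carbon of the carboxyl group, bearing a carbonyl oxygen and a hydroxyl group. The molecule that holds C8 is an amidine: N7 is its imine nitrogen, double-bonded to C8 and bearing one hydrogen.

Which bonds change? C8-C4 forms and joins the two molecules through carbon. N7-C5 forms as a second link between them. C5-C4 breaks, which takes the carboxyl group off C4, and C8-N7 drops to a single bond. At the saddle point, C4, C5, N7 and C8 make up a ring of four atoms.

What is new in the product? C8 is now a stereocentre, with C4 as its new neighbour, and the carboxyl group stands on N7 as a carbamic acid group.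

Barriers from the separated molecules, in electronic energy, in the gas phase, on geometries optimised at B3LYP-D3(BJ)/def2-SVP. +0.1 kcal/mol: by so much this step's barrier moves from M06-2X/def2-TZVP, 56.0 kcal/mol, to ωB97M-V/def2-TZVP, 56.1 kcal/mol. In its class, 44 steps computed alike, the same change comes to +0.6 kcal/mol in the median and to between -0.8 kcal/mol and +1.2 kcal/mol in eight of ten: this step lies inside that span. A median move of +0.6 kcal/mol is less than the scatter around it: the allowance counts for more than the median; for a next step computed alike expect the barrier at ωB97M-V/def2-TZVP within 1.4 kcal/mol of its barrier at M06-2X/def2-TZVP plus the class's median: it held in eight of ten or more of these steps. If nothing is added, this step's barrier at M06-2X/def2-TZVP is 0.1 kcal/mol off the one at ωB97M-V/def2-TZVP; with the median added the sum reads 56.6 kcal/mol and misses by 0.5 kcal/mol: within the allowance; on this step the median added makes the miss larger, not smaller. The 44 steps counted include this step.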